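With `N(=C(N)N)C(c1c(nc(NC2CC2)[c:4]([Cl:6])n1)N)=O.C(C[NH2:5])C>>NC(=NC(c1n[c:4]([NH2+:5]CCC)c(nc1N)NC1CC1)=O)N.[Cl-:6]` in view, the forecaster reasoned that no base was at hand in the gas phase and that the separation of charge had to be paid for within the pair of partners. The step is an attack of a neutral amine on a chlorine-bearing heteroaryl carbon. The substrate is built on a six-membered ring with two ring nitrogens. In the reactant C4 bears Cl6, and N5 is the nitrogen of the propylamine. In the same step C4-N5 forms and C4-Cl6 breaks.

The forecaster thought that electrostatic attraction would offer the only relief for the separated charge. It expected the ring nitrogen next to C4 to help by taking up negative charge. It argued that this charge would also build at the two carbons bearing the amino groups. The forecaster reasoned that both amino groups would push electrons into exactly those carbons. It judged that the acylguanidine group would act only through induction, and it thought that the carbonyl group would withdraw some density from the ring overall. The forecaster concluded that the ring was deactivated toward a neutral amine and that the barrier would have to pay for this. It assumed that tightening of the partners would cost some further free energy. For the geometry, the forecaster expected a transition state that was late in nitrogen bonding, since C4 would have to be strongly pyramidalized and the charge would find relief only once chloride began to depart. It also expected C4-Cl6 to be clearly stretched at that point.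

Geometries and energies were produced by OrbMol v2, a neural network potential. Numbers mean gas-phase free energy (298 K, 1 atm, low modes after Grimme), counted from the partners' complex. The calculation arrives at a barrier of 37.6 kcal/mol, and the blind guess of 38.0 kcal/mol for the barrier ended up 0.4 kcal/mol too high. For the step as a whole there is a reaction energy that comes to -11.1 kcal/mol between the minima at either end, with the products still together as an ion pair. The barrier counts from one arrangement and conformer of the partners, and a lower one may exist.

Now the two changing bonds. Wiberg bond orders and charges come from GFN2-xTB. The saddle point has a bond order of 0.44 for C4-N5 at the saddle beside a bond order of 0.62 for C4-Cl6. The breaking bond shows C4-Cl6 measuring 1.75 Å at the reactant end of the path and a C4-Cl6 distance of 2.03 Å at the saddle. The forecast of 2.20 Å for C4-Cl6 was 0.17 Å too long. The forming bond shows C4-N5 at 1.46 Å at the path's product end and a C4-N5 distance of 1.84 Å in the transition state. The guess of 1.65 Å for C4-N5 proved 0.19 Å too short. The potential was fitted to ωB97M-V with def2-TZVPD. To agree with DFT on steps of this kind, the energy of the saddle point was lowered by three tenths of a kcal/mol.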